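`[CH2:4]=[O+:7][O-:8].C[Si](C)(C)O[CH:6]=[CH2:3]>>C[Si](C)(C)O[CH:6]1[CH2:4][O:7][O:8][CH2:3]1`

`[CH2:4]=[O+:7][O-:8].c1csc([CH:6]=[CH2:3])c1>>c1csc([CH:6]2[CH2:4][O:7][O:8][CH2:3]2)c1`

One class holds both reactions shown: taken from left to right as drawn, either one is a 1,3-dipolar cycloaddition of a carbonyl oxide to an alkene.

One thing differs between the two drawings: the group on C6, trimethylsiloxy in the trimethylsiloxy member and 2-thienyl in the 2-thienyl member. Attachment, for my own reference: in the trimethylsiloxy member C6 carries an oxygen that leads on to silicon with its three methyl groups; in the 2-thienyl member C6 carries a carbon of the thienyl ring, the one next to sulfur. Left-hand side, both members: two separate molecules. One is the carbonyl oxide, with C4 double-bonded to O7, a formal plus on O7 and a formal minus on O8. The other is the alkene, with C6 double-bonded to C3, and C3 a bare methylene end. Right-hand side, both members: one molecule, a five-membered ring of C6, C4, O7, O8 and C3, with no formal charges. Two bonds form: C4-C6 and O8-C3. The double bonds are gone: C4-O7 drops to a single bond, and C6-C3 drops to a single bond. Group position: on the left-hand side it sits on C6 as an alkene carbon, on the right-hand side on C6 as a ring carbon, so it stands directly on an atom whose bonds change.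

The four reaction energies are electronic energies, computed at B3LYP-D3(BJ)/def2-SVP; the structures of reactants and products were optimised once, in the gas phase, and both media use them; either member's reaction energy is a difference between the separate, relaxed molecules of the two sides: right-hand side less left-hand side; which member has the lower, that is the more negative, reaction energy is said only for differences above 1.0 kcal/mol.

The trimethylsiloxy member has a reaction energy of -64.9 kcal/mol in the gas phase, the 2-thienyl member one of -63.0 kcal/mol; the two differ by 1.9 kcal/mol, with the trimethylsiloxy member the lower.

The reaction energies in a conductor-like polarizable continuum model of acetonitrile are -60.1 kcal/mol (the trimethylsiloxy member) and -58.6 kcal/mol (the 2-thienyl member): the trimethylsiloxy member is lower in reaction energy by 1.5 kcal/mol.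

On paper, the 2-thienyl member's reaction forwards and the trimethylsiloxy member's backwards add up to an exchange, whose energy is the 2-thienyl member's reaction energy less the trimethylsiloxy member's.

Between the gas phase and the conductor-like model of acetonitrile the shifts in reaction energy are +4.8 kcal/mol for the trimethylsiloxy member, +4.4 kcal/mol for the 2-thienyl member; the difference reads +1.9 kcal/mol in the gas phase and +1.5 kcal/mol in the conductor-like model of acetonitrile and so changes by 0.4 kcal/mol.

From 175 reactions of this class 196 pairs were formed and counted: one reaction energy shifts by 4.6 kcal/mol and a pair's difference by 0.6 kcal/mol (median sizes); in eight pairs out of ten the difference changes by 1.1 kcal/mol at most; 136 pairs can be ranked in the gas phase, and in the conductor-like model of acetonitrile the ranking is unchanged in 127, reversed in none and lost, as too close, in 9; this pair was itself counted.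

For a pair of the class that was not counted, the difference in the conductor-like model of acetonitrile can be put equal to the one in the gas phase, a rule that is off by 1.1 kcal/mol or less eight times out of ten; of the 136 ranked pairs the ranking survives in 127; one reaction energy alone shifts by 4.6 kcal/mol in the median, at least double the 0.6 kcal/mol of a difference; the counts compare one setting with the other and give no verdict on the continuum model.

Carried over unchanged, this pair's difference would be off by 0.4 kcal/mol, within the 1.1 kcal/mol allowed; in the gas phase as in the conductor-like model of acetonitrile, the lower reaction energy belongs to the trimethylsiloxy member.

How often such an estimate holds was counted on some computed cases of the class; for further cases it may hold less often.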